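The nitrone `COC(=O)C[N+:3](=[CH2:4])[O-:2]` has a bare carbon end: C4 carries two hydrogens and no other group. O2, the other end of the dipole, carries the formal negative charge, and N3 between them carries the formal positive charge. N3 also bears a methylene group, and that methylene bears the methyl ester group. The partner `c1cc([C:6]#[CH:1])ccn1` is a terminal alkyne: C1 carries one hydrogen, and C6 carries a pyridine ring, attached at the ring position opposite the ring nitrogen.

Each end of the nitrone must find a partner on the triple bond, and there are two ways to pair them. One path, named here the substituted carbon at carbon path, joins C4 to the ring-bearing C6 and O2 to C1: `COC(=O)C[N+:3](=[CH2:4])[O-:2].c1cc([C:6]#[CH:1])ccn1>>COC(=O)C[N:3]1[CH2:4][C:6](c2ccncc2)=[CH:1][O:2]1`. On this path C4-C6 and O2-C1 form. The rival, the substituted carbon at oxygen path, reverses the pairing: `COC(=O)C[N+:3](=[CH2:4])[O-:2].c1cc([C:6]#[CH:1])ccn1>>COC(=O)C[N:3]1[CH2:4][CH:1]=[C:6](c2ccncc2)[O:2]1`. On that path C4-C1 and O2-C6 form. Each drawn product holds a ring of five atoms, made up of N3, C4, the two alkyne carbons and O2. In each product C4-N3 drops to a single bond, and the former triple bond remains as a double bond inside the ring. The products differ in the position of the pyridine ring: it sits on the carbon bonded to C4 in `COC(=O)C[N:3]1[CH2:4][C:6](c2ccncc2)=[CH:1][O:2]1` and on the carbon bonded to O2 in `COC(=O)CN1CC=C(c2ccncc2)O1`.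

From the structures alone one would look to the electronics of the two partners. The forecaster reasoned that the pyridine ring would polarise the alkyne and make C1 the more electrophilic site. It thought that C6 would be stabilised by conjugation with the ring and would accommodate developing positive character when bonded to oxygen. The forecaster mistook the nitrone carbon C4 for the nucleophilic end of the dipole, which in a nitrone is the oxygen. From that premise the forecaster reasoned that C4 would attack C1 and that O2 would bond to C6. The forecaster expected that the path placing the substituted carbon at oxygen would have the lower barrier.

What follows is electronic energy at ωB97M-V/def2-TZVP on geometries from B3LYP-D3(BJ)/def2-SVP in the gas phase, with each barrier counted from the separated molecules, wherever nothing else is named. On the two barriers, the blind forecast that the substituted carbon at oxygen path would have the lower barrier does not hold: the barrier in electronic energy above the separated molecules at ωB97M-V/def2-TZVP//B3LYP-D3(BJ)/def2-SVP in the gas phase on the substituted carbon at oxygen path, 9.1 kcal/mol, and that on the substituted carbon at carbon path, 9.8 kcal/mol, are about the same.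

Each barrier belongs to a saddle point in which the reacting atoms form a ring of five atoms. For the pairing of C4 with C6, the optimised geometry has C4-C6 at 2.29 Å and O2-C1 at 2.02 Å at the transition state of the substituted carbon at carbon path. For the pairing of C4 with C1, the optimised geometry has C4-C1 at 2.16 Å and O2-C6 at 2.26 Å at the transition state of the substituted carbon at oxygen path.

Returning to the energies, the barrier in electronic energy above the separated molecules at ωB97M-V/def2-TZVP//B3LYP-D3(BJ)/def2-SVP in the gas phase of the substituted carbon at carbon path and that of the substituted carbon at oxygen path lie 0.7 kcal/mol apart, which counts as about the same. The substituted carbon at oxygen path and the substituted carbon at carbon path lie too close to name a winner.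

What separates the two saddle points, then? The next question is how far the new bonds have come. Bond orders are Wiberg bond orders in the IAO basis, at B3LYP-D3(BJ)/def2-SVP. Across the pair, the mean share of their change in bond order that the two forming bonds have made at the transition state of the substituted carbon at oxygen path, 29%, and that at the transition state of the substituted carbon at carbon path, 30%, are about the same. The transition state is early in both paths. A further question is how evenly the two new bonds share the work of closing the ring: the synchronicity at the transition state of the substituted carbon at carbon path, 0.96, is larger than that at the transition state of the substituted carbon at oxygen path, 0.81. At the transition state of the substituted carbon at carbon path, O2-C1 and C4-C6 are about equally far along.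

The two ring products form the next comparison: the reaction energy in electronic energy between the separate, relaxed molecules of the two sides at ωB97M-V/def2-TZVP//B3LYP-D3(BJ)/def2-SVP in the gas phase on the substituted carbon at oxygen path, -56.0 kcal/mol, is lower than that on the substituted carbon at carbon path, -54.7 kcal/mol. One further pair of barriers closes the account: the barrier in electronic energy above the separated molecules at B3LYP-D3(BJ)/def2-SVP in the gas phase on the substituted carbon at oxygen path, 2.7 kcal/mol, is lower than that on the substituted carbon at carbon path, 3.9 kcal/mol.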